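`FC(F)[c:10]1c[cH:7][cH:8][cH:6][c:11]1[O:1][CH2:5][CH:2]=[CH2:12]`

The ring carbon C11 carries the ether oxygen O1, and O1 carries the allyl chain through its methylene carbon C5; along that chain C5 is joined to C2, and C2 is doubly bonded to the terminal carbon C12. C11 has two ring neighbours: C10 on one side carries the difluoromethyl group, and C6 on the other side carries a hydrogen atom. C8 stands next to C6 and C7 next to C8, and a further ring carbon without a label closes the six-membered ring between C7 and C10. The step as drawn is `FC(F)[c:10]1c[cH:7][cH:8][cH:6][c:11]1[O:1][CH2:5][CH:2]=[CH2:12]>>FC(F)[C:10]1=C[CH:7]=[CH:8][C@@H:6]([CH2:12][CH:2]=[CH2:5])[C:11]1=[O:1]`. The allyl chain reverses its attachment: in the reactant C5 is tied to oxygen and C12 is the free terminus, whereas in the product C12 is tied to C6 and C5 is the free terminus. In the same step C6-C12 forms and O1-C5 breaks. C5-C2 rises to a double bond and C2-C12 drops to a single bond. C11-O1 rises to a double bond, and C11 becomes a carbonyl carbon. In the ring C6-C11, C6-C8 and C11-C10 each drop to a single bond, and C8-C7 rises to a double bond. C6 ends as a saturated ring carbon bearing its hydrogen and the allyl chain, so the benzene ring of the reactant has become a cyclohexadienone. The difluoromethyl group stays on C10, next to the carbonyl carbon. At the saddle point O1, C5, C2, C12, C6 and C11 form a ring of six atoms in a chair shape, and C6-C8, C8-C7 and C11-C10 lie outside that ring.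

No structure was relaxed in a solvent: each number there rests on single points at the gas-phase geometries and is set against the gas phase; energies are electronic, at B3LYP-D3(BJ)/def2-SVP, the barrier counted from the minimum at the reactant end of the path; 0.5 kcal/mol or less counts as about the same. For this rearrangement the calculation finds a barrier of 29.6 kcal/mol in the gas phase. The ether and the cyclohexadienone are the two end structures of this path, and they are isomers. The conductor-like model lowers the barrier by 1.8 kcal/mol in acetonitrile and lowers it by 0.9 kcal/mol in toluene. SMD lowers the barrier by 1.3 kcal/mol in acetonitrile and lowers it by 0.6 kcal/mol in toluene. For each solvent the two continuum models, the conductor-like one and SMD, give barriers within 0.5 kcal/mol of each other. By charge is meant the IAO charge. The labelled atoms are the ring carbons C6, C7, C8, C10 and C11, the ether oxygen O1 and the allyl carbons C5, C2 and C12, and the bonds that change at them are C6-C12, O1-C5, C11-O1, C5-C2, C2-C12, C6-C11, C6-C8, C11-C10 and C8-C7. At the transition state the labelled atoms bear 0.23 e more charge, signs aside, than at the reactant end of the path. Take 100 steps computed alike whose labelled atoms bear over 0.10 e more charge, signs aside, at the transition state: acetonitrile in the conductor-like model lowers the barrier in 71 of them, leaves it about the same in 20 and raises it in 9; this step is among the 71 with the lower barrier; in SMD acetonitrile lowers this step's barrier.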